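`CC(=O)C[CH2:9][c:1]1[n:5][o:6][c:3](=O)[o:8]1>>CC(=O)C[CH2:9][N:5]=[C:1]=[O:8].O=[C:3]=[O:6]`

`COC(=O)CC[CH2:9][c:1]1[n:5][o:6][c:3](=O)[o:8]1>>COC(=O)CC[CH2:9][N:5]=[C:1]=[O:8].O=[C:3]=[O:6]`

Taken from left to right as drawn, the one reaction is a loss of carbon dioxide from a dioxazolone to an isocyanate (the Lossen type) and so is the other.

Single change first: swap the acetyl group of the acetyl member for a (methoxycarbonyl)methyl group and you have the (methoxycarbonyl)methyl member. Left-hand side, both members: a five-membered dioxazolone ring, running C1, N5, O6, C3, O8 and back to C1, with a carbonyl oxygen on C3 outside the ring and the chain joined to C1 through its methylene carbon C9. Right-hand side, both members: two separate molecules. One is the chain, now ending in N5, C1 and O8 as an isocyanate; the other is carbon dioxide, built from C3, O6 and that carbonyl oxygen. Bond changes, told once for both: C9-N5 is the new bond. C9-C1, N5-O6 and C3-O8 are gone. C1-O8 rises to a double bond, and O6-C3 rises to a double bond as well. Now the changed group: on either side of the arrow it sits on an unlabelled methylene carbon bonded to C9. That puts the group one carbon off C9, an atom whose bonds change: C9 carries C1 on the left-hand side and N5 on the right-hand side.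

Right-hand side less left-hand side, taken between the separate, relaxed molecules of the two sides: that is either member's reaction energy; the reaction energies compared are electronic ones, for the gas phase; which member has the lower, that is the more negative, reaction energy is said only for differences above 1.0 kcal/mol; the structures of reactants and products were optimised once, at B3LYP-D3(BJ)/def2-SVP, and both levels use them. At M06-2X/def2-TZVP the acetyl member shows a reaction energy of -36.9 kcal/mol, the (methoxycarbonyl)methyl member one of -35.5 kcal/mol; the acetyl member's reaction energy is the lower of the two, by 1.4 kcal/mol. Taken at ωB97M-V/def2-TZVP, the reaction energy is -35.4 kcal/mol in the acetyl member's case and -33.6 kcal/mol in the (methoxycarbonyl)methyl member's; the difference comes to 1.8 kcal/mol, and the lower value belongs to the acetyl member. The difference, the (methoxycarbonyl)methyl member's reaction energy less the acetyl member's, is itself a reaction energy: that of a formal exchange, the (methoxycarbonyl)methyl member's reaction run forwards and the acetyl member's run backwards. From M06-2X/def2-TZVP to ωB97M-V/def2-TZVP, +1.5 kcal/mol is the shift of the acetyl member's reaction energy and +1.9 kcal/mol that of the (methoxycarbonyl)methyl member's; the difference between the two changes by 0.4 kcal/mol, from +1.4 kcal/mol to +1.8 kcal/mol. For this class the count runs over 269 pairs, which draw on 190 reactions: by size, reaction energies shift by 1.6 kcal/mol in the median and differences change by 0.1 kcal/mol; eight in ten differences change by no more than 0.3 kcal/mol; of 112 pairs with a lower member at M06-2X/def2-TZVP, that member is still the lower at ωB97M-V/def2-TZVP in 106, the other one in none, and the call is too close in 6; this pair was itself counted. In the case of one more pair from this class, take the difference as it stands at M06-2X/def2-TZVP and use that value at ωB97M-V/def2-TZVP: eight pairs out of ten stay within 0.3 kcal/mol; in 106 of the 112 ranked pairs the lower member stays the same; one reaction energy alone shifts by 1.6 kcal/mol in the median, at least double the 0.1 kcal/mol of a difference; the accuracy of either level is not what these counts test. The rule, applied to this pair, misses by 0.4 kcal/mol, outside the 0.3 kcal/mol allowed; at M06-2X/def2-TZVP as at ωB97M-V/def2-TZVP, the lower reaction energy belongs to the acetyl member.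

How often such an estimate holds was counted on some computed cases of the class; for further cases it may hold less often.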